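`CC[C@@H:4]1[CH:7]=[CH:9][CH2:5][N:6]=[N:3]1>>CC/[CH:4]=[CH:7]/[CH:9]=[CH2:5].[N:6]#[N:3]`

`c1cc([C@H:4]2[CH:7]=[CH:9][CH2:5][N:6]=[N:3]2)co1>>c1cc(/[CH:4]=[CH:7]/[CH:9]=[CH2:5])co1.[N:3]#[N:6]`

The two reactions drawn here belong to one class: read from left to right, each is a retro-Diels-Alder loss of dinitrogen from a 3,6-dihydropyridazine to a diene.

What stays the same in the ethyl member and the 3-furyl member is the ring and all that happens to it. Each reactant is a six-membered ring of four carbon atoms and two adjacent nitrogen atoms. Going round the ring from N3, the atoms are C4, C7, C9, C5 and N6, with double bonds between N3 and N6 and between C7 and C9, and two hydrogens on C5. Two bonds break, C4-N3 and C5-N6, and no new bond joins atoms that were apart. Among the bonds that remain, C4-C7 rises to a double bond, C9-C5 rises to a double bond, C7-C9 drops to a single bond, and N6-N3 rises to a triple bond. The one group that is changed stands on C4, beside one hydrogen: an ethyl group in the ethyl member, and in the 3-furyl member a furan ring joined to C4 through a ring carbon. It sits directly on an atom of the breaking bond C4-N3. C5, the carbon of the breaking bond C5-N6, bears no such group. The products of each reaction are dinitrogen and an open-chain diene running C4, C7, C9, C5, with the varied group on its C4 end and the C4-C7 double bond drawn trans.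

Both kinds of energy rest on the geometries computed at B3LYP-D3(BJ)/def2-SVP, and the harmonic frequencies are computed there too; the level and the medium stay the same throughout: B3LYP-D3(BJ)/def2-SVP, in the gas phase; which barrier is the lower is said only for gaps over 1.0 kcal/mol; for either member a barrier is the height above the reactant at its lowest located minimum; 298.15 K and 1 atm, ideal gas, are the conditions of the free energies.

The ethyl member's barrier stands at 8.4 kcal/mol and the 3-furyl member's at 5.8 kcal/mol in electronic energy; the gap is 2.6 kcal/mol, and the lower barrier is the 3-furyl member's.

The ethyl member comes to a barrier of 6.6 kcal/mol in free energy, the 3-furyl member to one of 3.9 kcal/mol: the two lie 2.7 kcal/mol apart, and the 3-furyl member has the lower barrier.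

The ethyl member's barrier moves by -1.8 kcal/mol from electronic energy to free energy, the 3-furyl member's by -1.9 kcal/mol; the 3-furyl member's barrier less the ethyl member's makes a gap of -2.6 kcal/mol before the change and of -2.7 kcal/mol after, a move of 0.1 kcal/mol.

Across 315 counted pairs of 253 reactions in this class, by size, the median move is 1.8 kcal/mol for a barrier and 0.4 kcal/mol for a gap, and eight gaps of ten move by 0.7 kcal/mol or less; 144 of the pairs have a gap that is called in electronic energy: in free energy the order is kept in 120 of these, turned round in none and too close to call in 24; the count holds this pair too.

Should a further pair of this class come up, the gap in free energy is estimated as the gap in electronic energy, plus or minus 0.7 kcal/mol in eight cases of ten; a single barrier is another matter: its median move, 1.8 kcal/mol, is at least twice the gap's, 0.4 kcal/mol; how true the harmonic treatment is lies outside these numbers.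

Worked on this pair: a move of 0.1 kcal/mol, within the 0.7 kcal/mol that eight of ten keep; the order of the two holds, with the 3-furyl member the lower in electronic energy as in free energy.

How often such an estimate holds was counted on some computed cases of the class; for further cases it may hold less often.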